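`C=C[C:2]#[N+:3][O-:9].C/[CH:4]=[N:1]/c1ccc(Cl)cc1`

C2-N1 and O9-C4 are the two bonds that have to be made in `C=C[C:2]#[N+:3][O-:9].C/[CH:4]=[N:1]/c1ccc(Cl)cc1>>C=C[C:2]1=[N:3][O:9][C@H:4](C)[N:1]1c1ccc(Cl)cc1`, and no bond has to be broken outright.

As drawn, from left to right, this step is a 1,3-dipolar cycloaddition of a nitrile oxide to an imine.

What does the nitrile oxide bring? Its chain runs from a vinyl group to C2, from C2 by a triple bond to N3, and from N3 by a single bond to O9. N3 carries the formal positive charge and O9 the formal negative charge. C2 and O9 are the two ends of this three-atom unit, and each of them takes on one new partner.

What does the imine bring? Its double bond joins C4 and N1. C4 carries a methyl group and one hydrogen. N1 carries a phenyl ring with a chlorine atom in the para position.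

Which atom pairs with which? The carbon end of the nitrile oxide, C2, bonds to the imine nitrogen, N1. The oxygen end, O9, bonds to the imine carbon, C4.

What becomes of the bonds already there? C2-N3 drops from a triple to a double bond. N1-C4 drops to a single bond. N3-O9 is drawn single on both sides of the reaction.

What is new in the product? It holds a ring of five atoms, made up of C2, N3, O9, C4 and N1. The formal charges on N3 and O9 are gone. C2 bears the vinyl group beside its new bond to N1, and N1 bears the chlorophenyl ring between C2 and C4. C4 is now a stereocentre, drawn as one enantiomer, with its methyl group, its hydrogen, O9 and N1 around it.

Counted from the separated molecules; in this class two molecules meet at the saddle point; all at B3LYP-D3(BJ)/def2-SVP, geometries and harmonic frequencies too, as ideal gases at 298.15 K and 1 atm each. From electronic to Gibbs free energy a barrier adds three changes: zero-point energy, thermal enthalpy, and entropy times minus the temperature. In electronic energy 3.9 kcal/mol, in free energy 18.1 kcal/mol: this reaction's correction comes to +14.2 kcal/mol. By itself the entropy term is +13.7 kcal/mol: two molecules that moved freely are one unit at the saddle point, and that motion is now vibration. 57 reactions counted for the class: a median correction of +13.4 kcal/mol, four in five between +11.7 kcal/mol and +14.5 kcal/mol; here it lies inside that range. Adding 13.4 kcal/mol to the electronic barrier of each of these reactions gave the one in free energy to within 1.7 kcal/mol in at least four cases in five: the margin to keep. For this reaction the sum is 17.3 kcal/mol, the computed barrier 18.1 kcal/mol: a gap of 0.8 kcal/mol, inside the margin.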